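`C/[N:3]=[N+:4](\C)[N-:7]C(=O)C(F)F.FC(F)(F)[C:6]#[CH:8]`

Notes for later, starting from the groups at the reacting atoms: a methyl group on N3, a methyl group on N4, an acyl group on N7, a trifluoromethyl group on C6 and one hydrogen on C8, all in this drawing: `C/[N:3]=[N+:4](\C)[N-:7]C(=O)C(F)F.FC(F)(F)[C:6]#[CH:8]>>C[N:3]1[N:4](C)[N:7](C(=O)C(F)F)[CH:8]=[C:6]1C(F)(F)F`. As drawn, from left to right, this step is a 1,3-dipolar cycloaddition of an azimine to an alkyne.

The left side has two molecules. The azimine `C/[N:3]=[N+:4](\C)[N-:7]C(=O)C(F)F` is an open chain of three nitrogens, with N4 in the middle and N3 and N7 at the ends. N3 is double-bonded to N4. N4 carries the formal plus charge and N7 carries the formal minus charge. The acyl group on N7 is a carbonyl whose carbon also bears a difluoromethyl group. The other molecule, `[CH:8]#[C:6]C(F)(F)F`, is a terminal alkyne: C6 and C8 are joined by a triple bond, and C8 is the end carbon.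

The right side is one molecule, `C[N:3]1[C:6](C(F)(F)F)=[CH:8][N:7](C(=O)C(F)F)[N:4]1C`, a five-membered ring of three nitrogens and two carbons, drawn with no formal charges. N3-C6 is a new bond, joining the chain end that bears a methyl group to the alkyne carbon that bears the trifluoromethyl group. N7-C8 is a new bond too, joining the acylated chain end to the alkyne carbon that bears the hydrogen. Two bonds form, and the drawing has none breaking. N3-N4 drops to a single bond. C6-C8 is triple on the left and double on the right. In the ring, the methyl group on N3 and the trifluoromethyl group on C6 stand on neighbouring atoms.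

The comparison is of electronic energies in the gas phase; a reaction energy is the difference between the separate, relaxed molecules of the two sides; the geometries come from B3LYP-D3(BJ)/def2-SVP and stay the same at both levels. The reaction energy of this step is -70.6 kcal/mol at B3LYP-D3(BJ)/def2-SVP, -59.2 kcal/mol at B3LYP-D3(BJ)/def2-TZVP; that is a shift of +11.4 kcal/mol. Among the 413 steps counted for this class, the shift has a median of +9.5 kcal/mol, eight of ten from +7.8 kcal/mol to +11.4 kcal/mol; this step is among those counted and lies at the upper end of that span. Given a further step of the class, the estimate of the reaction energy at B3LYP-D3(BJ)/def2-TZVP is the value at B3LYP-D3(BJ)/def2-SVP plus 9.5 kcal/mol, usually to within 1.9 kcal/mol, as far as that span reaches from the median; that margin is on the change of level alone. This step by the rule: -70.6 kcal/mol plus 9.5 kcal/mol comes to -61.1 kcal/mol; the calculation at B3LYP-D3(BJ)/def2-TZVP has -59.2 kcal/mol, a gap of 1.9 kcal/mol, inside the margin.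

How often such an estimate holds was counted on some computed cases of the class; for further cases it may hold less often.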